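When this sulfine meets this alkyne, which of the two new bonds changes first, and how high is the barrier on the way?

That is a fair thing to ask, and the patient way to answer it is to start from the structures and walk along the path. The reaction as drawn is `CC(C)/[CH:4]=[S+:8]/[O-:7].Clc1ccc([C:2]#[CH:5])cc1>>CC(C)[C@H:4]1[S:8][O:7][C:2](c2ccc(Cl)cc2)=[CH:5]1`. As drawn, from left to right, this step is a 1,3-dipolar cycloaddition of a sulfine (a thiocarbonyl oxide) to an alkyne.

Start at the reactant end, with the two molecules as they are drawn. In the sulfine, C4 carries the isopropyl group and one hydrogen, and it is joined to S8 by a double bond. S8 bears the positive formal charge and is bonded to O7, which bears the negative formal charge. So the three atoms C4, S8 and O7 form a chain, and its two ends are C4 and O7. In the alkyne, C2 carries the chlorophenyl ring, C5 carries one hydrogen, and a triple bond joins the two.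

Now read the two sides of the arrow against each other. Two bonds form: C4-C5 joins the carbon of the sulfine to the hydrogen-bearing end of the alkyne, and O7-C2 joins the oxygen to the ring-bearing end. C4-S8 drops to a single bond. C2 and C5 stay bonded to each other, now by a double bond. The product is a ring of five atoms, running C4, S8, O7, C2, C5 and back to C4. The isopropyl group stays on C4, and the chlorophenyl ring stays on C2.

Two things stay open, and the drawing alone leaves them open: where on the path the transition state lies, and whether the two new bonds change together or one after the other.

To follow them we need two conventions. Barriers are counted from the complex of the two partners; unless something else is named they are given in electronic energy, in the gas phase, at B3LYP-D3(BJ)/def2-SVP. By bond order is meant the Wiberg bond order in the IAO basis, by charge the IAO charge.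

The two distances to watch are C4-C5 and O7-C2. At 2% of the stretch of the path in which the bonds change the electronic energy at B3LYP-D3(BJ)/def2-SVP in the gas phase is 11.2 kcal/mol above the complex of the two partners, with C4-C5 at 2.54 Å (bond order 0.07), O7-C2 at 2.77 Å (0.04).

Where does the transition state lie? The transition state comes at 31% of the stretch of the path in which the bonds change. Judged by how far the bond changes have come, the transition state is early.

Look at the same pair of distances there, C4-C5 and O7-C2. At 31% of the stretch of the path in which the bonds change the electronic energy at B3LYP-D3(BJ)/def2-SVP in the gas phase is 17.9 kcal/mol above the complex of the two partners, with C4-C5 at 2.06 Å (bond order 0.42), O7-C2 at 2.51 Å (0.19).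

From here, the point at 31% of that stretch is not the path's end: its energy stands 76.6 kcal/mol above the minimum at the product end of the path. The step has a reaction energy in electronic energy between the minima at the two ends of the path at B3LYP-D3(BJ)/def2-SVP in the gas phase that comes to -58.7 kcal/mol.

How high is the barrier? The climb comes out as a barrier of 17.9 kcal/mol in electronic energy above the complex of the two partners at B3LYP-D3(BJ)/def2-SVP in the gas phase. Beside it stands a barrier of 26.3 kcal/mol in electronic energy above the complex of the two partners at ωB97M-V/def2-TZVP//B3LYP-D3(BJ)/def2-SVP in the gas phase.

And do the two new bonds change together or one after the other? Along the path C4-C5 changes before O7-C2. C4-C5 is half changed at 35% of the stretch of the path in which the bonds change, and O7-C2 is half changed at 64% of that stretch. Along the path the bonds change in one stage. A basis as small as def2-SVP describes oxidised sulfur poorly. With the geometries unchanged, a better level, ωB97M-V/def2-TZVP, gives this step a reaction energy of -48.9 kcal/mol.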